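One bond has to break in `C[C@H:2]1[C:7](=O)[CH:5]=[C:1]1c1ccc(Cl)cc1>>C/[CH:2]=[C:1](/c1ccc(Cl)cc1)[CH:5]=[C:7]=O`: C7-C2. What has to be made is double-bond character: C7-C5 rises to a double bond, C1-C2 rises to a double bond, and C5-C1 drops to a single bond. The reactant is drawn as a four-membered ring. C2 carries the methyl group, C1 the chlorophenyl ring, and C7 the carbonyl oxygen. In the drawn product the ring is gone, and the chain runs C2, C1, C5, C7, with the oxygen still on C7.

As drawn, from left to right, this step is an electrocyclic ring opening of a cyclobutenone to a vinylketene.

Someone planning to make this compound wants one number for the climb, yet one saddle point can be quoted in several ways. How high is it? From where is it counted? How far does it move when the method changes?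

Unless something else is named, an energy here is an electronic energy at ωB97M-V/def2-TZVP on geometries from B3LYP-D3(BJ)/def2-SVP in the gas phase, and a barrier is counted from the reactant at its lowest located minimum. For this step the calculation gives a barrier of 31.3 kcal/mol at ωB97M-V/def2-TZVP//B3LYP-D3(BJ)/def2-SVP in the gas phase, in electronic energy, above the reactant at its lowest located minimum.

Now the starting point. One molecule goes in and one comes out. The path has an end of its own to count from. Starting there, the calculation arrives at a barrier of 31.3 kcal/mol at ωB97M-V/def2-TZVP//B3LYP-D3(BJ)/def2-SVP in the gas phase, in electronic energy, above the minimum at the reactant end of the path.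

Next the structures stay as they are and only the method changes. One set of structures, the saddle point and the minima on both sides as optimised at B3LYP-D3(BJ)/def2-SVP, gives a barrier in electronic energy above the reactant at its lowest located minimum in the gas phase of 28.4 kcal/mol at B3LYP-D3(BJ)/def2-SVP, 28.5 kcal/mol at B3LYP-D3(BJ)/6-31G(d), 32.3 kcal/mol at ωB97X-D/def2-TZVP and 31.3 kcal/mol at ωB97M-V/def2-TZVP. Each of those numbers can be held against the method that made the geometries. In electronic energy in the gas phase, the change from B3LYP-D3(BJ)/def2-SVP to B3LYP-D3(BJ)/6-31G(d)//B3LYP-D3(BJ)/def2-SVP moves the barrier, counted from the reactant at its lowest located minimum, by 0.1 kcal/mol, which counts as about the same. In electronic energy in the gas phase, the change from B3LYP-D3(BJ)/def2-SVP to ωB97X-D/def2-TZVP//B3LYP-D3(BJ)/def2-SVP raises the barrier, counted from the reactant at its lowest located minimum, by 3.9 kcal/mol.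

Where does the step lead? The step has a reaction energy of 1.0 kcal/mol at B3LYP-D3(BJ)/def2-SVP in the gas phase, in electronic energy, between the minima at the two ends of the path. It also has a reaction energy of 1.8 kcal/mol at ωB97M-V/def2-TZVP//B3LYP-D3(BJ)/def2-SVP in the gas phase, in electronic energy, between the minima at the two ends of the path.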